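Notes to self on this rearrangement, `CO[C@@H:5]([O:8][CH:1]=[CH2:2])[CH:6]=[CH2:4]>>CO/[CH:5]=[CH:6]\[CH2:4][CH2:2][CH:1]=[O:8]`. Start with what sits where in the reactant `[CH2:2]=[CH:1][O:8][C@@H:5]([CH:6]=[CH2:4])OC`. O8 links two carbons, C1 and C5. C1 is one end of a vinyl group, with C2 as the terminal methylene. C5 carries three things besides its hydrogen: O8, a methoxy group, and a second vinyl group made of C6 and the terminal methylene C4. So C5 holds two oxygens, and the six atoms C2, C1, O8, C5, C6 and C4 make a chain whose two ends can meet.

The bookkeeping from the drawings is this. C2-C4 forms. O8-C5 breaks. C1-O8 rises to a double bond, which gives the aldehyde. C5-C6 rises to a double bond, which gives the methoxy-bearing alkene of the product `CO/[CH:5]=[CH:6]\[CH2:4][CH2:2][CH:1]=[O:8]`. C2-C1 drops to a single bond. C6-C4 drops to a single bond. The reacting atoms form a ring of six at the transition state, and on this path its shape is the boat.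

What would one expect with only the structures in hand? The forecaster reasoned that the methoxy group on C5 should stabilise positive character growing at that carbon as the carbon-oxygen bond stretches. It therefore expected the bond breaking to run ahead of the bond forming. The forecaster argued that a weakened leaving bond should put the transition state early on the path. It expected everything to happen in one stage through one transition state. For the barrier, the forecaster assumed a parent value for the chair, expected the methoxy group to take something off, and expected the boat shape to add something back.

Conventions before any numbers: energies are given in electronic energy at B3LYP-D3(BJ)/def2-SVP in the gas phase, unless something else is named, and a barrier is counted from the minimum at the reactant end of the path. Also, by bond order is meant the Wiberg bond order in the IAO basis, by charge the IAO charge.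

Now walk the path from the reactant end. The thing to watch is the pair of bonds that break and form, the one at the carbon with two oxygens and the one between the two methylene ends. On the way up, the calculation gives a point where at 25% of the stretch of the path in which the bonds change the electronic energy at B3LYP-D3(BJ)/def2-SVP in the gas phase is 22.0 kcal/mol above the minimum at the reactant end of the path, with C2-C4 at 2.69 Å (bond order 0.10), O8-C5 at 1.83 Å (0.53).

How high is the top? The calculation gives a 25.0 kcal/mol barrier in electronic energy above the minimum at the reactant end of the path at B3LYP-D3(BJ)/def2-SVP in the gas phase. Single-point energies on the same geometries give a 31.9 kcal/mol barrier in electronic energy above the minimum at the reactant end of the path at ωB97M-V/def2-TZVP//B3LYP-D3(BJ)/def2-SVP in the gas phase. On the height, the blind forecast of 28.0 kcal/mol for the barrier in electronic energy above the minimum at the reactant end of the path at B3LYP-D3(BJ)/def2-SVP in the gas phase came out 3.0 kcal/mol too high.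

Where on the path does that top sit? The calculation says that the transition state lies at 43% of the stretch of the path in which the bonds change. On the position, the blind forecast that the transition state would be early does not hold: judged by how far the bond changes have come, the transition state is central.

Next look at the product end, where the interest is in what remains between O8 and C5 and how close the two methylene carbons have come. There, at 99% of the stretch of the path in which the bonds change the electronic energy at B3LYP-D3(BJ)/def2-SVP in the gas phase is -3.1 kcal/mol above the minimum at the reactant end of the path, with C2-C4 at 1.68 Å (bond order 0.91), O8-C5 at 2.51 Å (0.02).

Which of the two bonds moves when? The calculation finds that O8-C5 is half changed at 30% of the stretch of the path in which the bonds change, and that C2-C4 is half changed at 62% of that stretch. On the sequence, the blind forecast that O8-C5 would change before C2-C4 along the path holds: along the path C2-C4 lags behind O8-C5.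

Is there any pause between the two events? On the shape of the path, the forecast that the path would run in one stage holds: the path has a single stage.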